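A: Start with the bonds in `[H]/N=[C:6](/C#[N:4])[O:3][CH:2]=[O:8]`. N4-H2 forms, C2-H2 breaks and O3-C2 breaks. That is all the drawn structures demand, apart from changes of bond order.

B: Where do these atoms sit?

A: C2 is the formyl carbon. It carries H2, the double bond to O8 and the single bond to O3. O3 is joined to C6, and C6 bears the cyano group whose nitrogen is N4.

B: So H2 travels from the formyl carbon to the cyano nitrogen, and C2 leaves with O8?

A: Yes. The fragments are `[O+:8]#[C-:2]` and `[NH-][C+:6]([C+]=[NH:4])[O-:3]`. The hydrogen ends on N4, and O3 stays on C6.

B: What does the saddle point look like?

A: There the reacting atoms form a ring of six atoms. The saddle point and the minima on both sides of it were optimised at B3LYP-D3(BJ)/def2-SVP. The other levels are single points on those geometries.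

B: Then my questions are these. How high is the barrier at the level of the geometries? What do the other levels give for the same climb? Which way, and how much, does each of them move the number?

A: The convention comes ahead of any energy: what follows is electronic energy at B3LYP-D3(BJ)/def2-SVP in the gas phase wherever nothing else is named, with each barrier counted from the minimum at the reactant end of the path.

B: Good. The barrier, then.

A: For the transfer of H2 and the release of the C2 fragment the calculation gives a barrier of 48.2 kcal/mol in electronic energy above the minimum at the reactant end of the path at B3LYP-D3(BJ)/def2-SVP in the gas phase.

B: And on the same set of structures, going through the other levels by name?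

A: The calculation gives a barrier of 51.2 kcal/mol in electronic energy above the minimum at the reactant end of the path at M06-2X/def2-TZVP//B3LYP-D3(BJ)/def2-SVP in the gas phase. After that comes a barrier of 48.6 kcal/mol in electronic energy above the minimum at the reactant end of the path at ωB97M-V/def2-TZVP//B3LYP-D3(BJ)/def2-SVP in the gas phase.

B: Where does the path end in energy?

A: The calculation gives a reaction energy in electronic energy between the minima at the two ends of the path at B3LYP-D3(BJ)/def2-SVP in the gas phase that comes to 39.6 kcal/mol. With the next level it finds a reaction energy in electronic energy between the minima at the two ends of the path at M06-2X/def2-TZVP//B3LYP-D3(BJ)/def2-SVP in the gas phase that comes to 36.3 kcal/mol. The third level yields a reaction energy in electronic energy between the minima at the two ends of the path at ωB97M-V/def2-TZVP//B3LYP-D3(BJ)/def2-SVP in the gas phase that comes to 34.1 kcal/mol.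

B: Now the shifts of the barrier, in the same order of levels.

A: According to the calculation, set against B3LYP-D3(BJ)/def2-SVP, M06-2X/def2-TZVP//B3LYP-D3(BJ)/def2-SVP raises the barrier, counted from the minimum at the reactant end of the path, by 3.0 kcal/mol, both in electronic energy in the gas phase.

B: And the remaining level?

A: According to the calculation, set against B3LYP-D3(BJ)/def2-SVP, ωB97M-V/def2-TZVP//B3LYP-D3(BJ)/def2-SVP moves the barrier, counted from the minimum at the reactant end of the path, by 0.4 kcal/mol, which counts as about the same, both in electronic energy in the gas phase.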